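Groups around the reacting atoms, read off `O=C1C=CC(=O)N1C[CH:1]=[CH2:3].FC(F)(F)[C:7](=[O:10])[O:4][OH:5]>>O=C1C=CC(=O)N1C[C@H:1]1[CH2:3][O:5]1.FC(F)(F)[C:7]([OH:10])=[O:4]`. C1 is the inner alkene carbon. It carries one hydrogen and a methylene link to the nitrogen of a five-membered imide ring. C3 is the bare methylene end of the alkene. On the other molecule, O5 carries H5 and is joined to O4, and O4 sits on C7. C7 also holds O10 as its carbonyl oxygen and carries the trifluoromethyl group.

Now the bookkeeping, straight from the drawing. O5 ends up on both alkene carbons: C3-O5 and C1-O5 form, and the product has a three-membered ring of C1, C3 and O5. C3-C1 drops to a single bond. O5-O4 breaks and O5-H5 breaks, while H5-O10 forms. On the acid side, C7-O10 drops to a single bond and O4-C7 rises to a double bond, so the two oxygens on C7 swap roles. As drawn, from left to right, this step is an epoxidation of an alkene by a peracid (the Prilezhaev reaction).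

Note to self on where the structures come from: the saddle point and the minima on both sides were optimised at B3LYP-D3(BJ)/def2-SVP, and every other level here is a single point on those geometries. Open questions: how high is the barrier at the geometry's own level, and what do B3LYP-D3(BJ)/def2-TZVP and M06-2X/6-311+G(d,p) give for this one saddle point?

The setting, unless another is named: electronic energy, B3LYP-D3(BJ)/def2-SVP, the gas phase, with a barrier measured from the separated molecules. The starting entry for this step is a 6.2 kcal/mol barrier at B3LYP-D3(BJ)/def2-SVP in the gas phase, in electronic energy, above the separated molecules. The single point with the second basis set gives a 9.8 kcal/mol barrier at B3LYP-D3(BJ)/def2-TZVP//B3LYP-D3(BJ)/def2-SVP in the gas phase, in electronic energy, above the separated molecules. The remaining single point gives an 18.9 kcal/mol barrier at M06-2X/6-311+G(d,p)//B3LYP-D3(BJ)/def2-SVP in the gas phase, in electronic energy, above the separated molecules.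

Now the two ends of the step, in the same order of levels. The geometry's own level assigns it a reaction energy of -52.1 kcal/mol at B3LYP-D3(BJ)/def2-SVP in the gas phase, in electronic energy, between the separate, relaxed molecules of the two sides. Next comes a reaction energy of -49.1 kcal/mol at B3LYP-D3(BJ)/def2-TZVP//B3LYP-D3(BJ)/def2-SVP in the gas phase, in electronic energy, between the separate, relaxed molecules of the two sides. The last entry is a reaction energy of -59.1 kcal/mol at M06-2X/6-311+G(d,p)//B3LYP-D3(BJ)/def2-SVP in the gas phase, in electronic energy, between the separate, relaxed molecules of the two sides.

Back to the barrier, this time as differences from the geometry's own level, again in that order. Going from B3LYP-D3(BJ)/def2-SVP to B3LYP-D3(BJ)/def2-TZVP//B3LYP-D3(BJ)/def2-SVP, in electronic energy in the gas phase, raises the barrier, counted from the separated molecules, by 3.6 kcal/mol. For the remaining level, going from B3LYP-D3(BJ)/def2-SVP to M06-2X/6-311+G(d,p)//B3LYP-D3(BJ)/def2-SVP, in electronic energy in the gas phase, raises the barrier, counted from the separated molecules, by 12.7 kcal/mol.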